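Read the groups on the reacting atoms off the drawing: `O=[C:7]([CH:8]=[N+:5]=[N-:3])[CH2:6]Cc1ccncc1>>[N:3]#[N:5].O=[C:7]=[CH:8][CH2:6]Cc1ccncc1`. The step drawn here, read from left to right, is a Wolff rearrangement.

On the left, C7 is a ketone carbon: it carries the carbonyl oxygen and has two carbon neighbours, C6 and C8. C8 is the diazo carbon. It bears one hydrogen and is joined by a double bond to N5, which carries the formal positive charge, and N5 is joined in turn to N3, which carries the formal negative charge. C6 is a methylene carbon, joined to a second methylene that links the chain to a pyridine ring at the ring carbon opposite the ring nitrogen.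

Now the changes. The C8-N5 bond breaks, and N5 and N3 leave as a dinitrogen molecule, `[N:3]#[N:5]`, with N5-N3 the triple bond in place of the double bond drawn in the diazo group. Both formal charges are gone with that loss. The C6-C7 bond breaks as well, and a new bond, C6-C8, forms: the chain carbon C6 has shifted from the carbonyl carbon to its neighbour. C7-C8 rises to a double bond. C6 keeps its two hydrogens and its link to the second methylene, and the pyridine ring is drawn the same on both sides. The organic product is the ketene `O=[C:7]=[CH:8][CH2:6]Cc1ccncc1`, in which C7 bears the oxygen and C8 by two double bonds, and C8 bears its hydrogen and the chain.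

Barriers from the reactant at its lowest located minimum, in electronic energy, in the gas phase, on geometries optimised at B3LYP-D3(BJ)/def2-SVP. From B3LYP-D3(BJ)/def2-SVP to B3LYP-D3(BJ)/def2-TZVP this step's barrier goes from 44.2 kcal/mol to 38.9 kcal/mol: by -5.3 kcal/mol. Eight of ten of the 97 steps of its class computed alike show a move between -6.3 kcal/mol and -4.9 kcal/mol, with a median of -5.7 kcal/mol: this step lies inside that span. For a next step of this class computed alike: add the class's median to the barrier at B3LYP-D3(BJ)/def2-SVP and allow for 0.8 kcal/mol: so near the sum came to the barrier at B3LYP-D3(BJ)/def2-TZVP in eight of ten or more of these steps. For this step the sum is 38.5 kcal/mol and the barrier at B3LYP-D3(BJ)/def2-TZVP 38.9 kcal/mol: 0.4 kcal/mol apart, within the allowance.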